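`[cH:9]1[cH:3][n:1][n:7][cH:11][n:6]1.C[C:10](C1CC1)=[CH2:2]>>C[C@:10]1(C2CC2)[C@H:3]2[CH:9]=[N:6][C@H:11]([N:7]=[N:1]2)[CH2:2]1`

`[cH:9]1[cH:3][n:1][n:7][cH:11][n:6]1.C[C:10](C)=[CH2:2]>>C[C:10]1(C)[C@H:3]2[CH:9]=[N:6][C@H:11]([N:7]=[N:1]2)[CH2:2]1`

Each of the two reactions drawn here, read from left to right, is a Diels-Alder reaction of an azine with an alkene or allene.

The cyclopropyl member and the methyl member differ in one group, the one on C10 of the alkene: a cyclopropyl group in the cyclopropyl member, a second methyl group in the methyl member. In both, C10 also bears a methyl group and is doubly bonded to the methylene carbon C2, and the changed group sits directly on C10, an atom that gains a bond. The other partner, the same in both members, is an azine, a six-membered ring of three carbon and three nitrogen atoms. In this ring N1 and N7 are neighbours, N6 stands between C9 and C11, and C3 and C11 lie opposite each other. Two bonds form in each reaction, C3-C10 and C11-C2, and the drawing shows none breaking outright. C10-C2 drops to a single bond. In the ring, C3-N1, N7-C11, C9-C3 and C11-N6 drop to single bonds, while N1-N7 and C9-N6 each rise to a double bond. Each product is a bicyclic adduct with C3 and C11 as bridgeheads, linked by three two-atom bridges: the azo unit N1-N7, the imine unit C9-N6 and the saturated unit C10-C2, which carries the changed group on C10.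

The energies at both levels rest on the geometries optimised at B3LYP-D3(BJ)/def2-SVP; both members' barriers are counted from the separated molecules; no lower barrier is named where the two lie within 1.0 kcal/mol; the kind of energy and the medium stay the same throughout: electronic energy, in the gas phase.

The barriers at B3LYP-D3(BJ)/def2-SVP are 15.3 kcal/mol for the cyclopropyl member and 16.8 kcal/mol for the methyl member: the two lie 1.5 kcal/mol apart, and the cyclopropyl member has the lower barrier.

At B3LYP-D3(BJ)/def2-TZVP the calculation gives 19.4 kcal/mol for the cyclopropyl member and 20.7 kcal/mol for the methyl member; the gap is 1.3 kcal/mol, and the lower barrier is the cyclopropyl member's.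

From B3LYP-D3(BJ)/def2-SVP to B3LYP-D3(BJ)/def2-TZVP the cyclopropyl member's barrier moves by +4.1 kcal/mol and the methyl member's by +3.9 kcal/mol; the methyl member's barrier less the cyclopropyl member's makes a gap of +1.5 kcal/mol before the change and of +1.3 kcal/mol after, a move of 0.2 kcal/mol.

With 406 pairs of 314 reactions of this class counted, the median size of a barrier's move is 4.3 kcal/mol, that of a gap's move 0.6 kcal/mol; 1.3 kcal/mol or less holds for eight of ten gaps; the order that is called at B3LYP-D3(BJ)/def2-SVP, in 254 pairs, stands at B3LYP-D3(BJ)/def2-TZVP in 203, is turned round in none and is too close to call in 51; the count holds this pair too.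

If a further pair of this class is in question, take the gap at B3LYP-D3(BJ)/def2-SVP as the estimate of the gap at B3LYP-D3(BJ)/def2-TZVP, usually to within 1.3 kcal/mol; against a gap's 0.6 kcal/mol, a barrier's own median move is 4.3 kcal/mol: twice as much or more; none of these numbers says how accurate either level is.

Worked on this pair: a move of 0.2 kcal/mol, within the 1.3 kcal/mol that eight of ten keep; the cyclopropyl member has the lower barrier at B3LYP-D3(BJ)/def2-SVP and at B3LYP-D3(BJ)/def2-TZVP alike: the order holds.

How often such an estimate holds was counted on some computed cases of the class; for further cases it may hold less often.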